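Question: how does the computed barrier for moving the hydroxyl hydrogen of `C/C(=N\O)[C@H]1CO1` from oxygen to nitrogen differ among three levels of theory?

Start with the labelled reactant `C/[C:8]([C@H]1CO1)=[N:7]\[OH:9]`. C8 is drawn with a double bond to N7 and carries two groups, a methyl group and a three-membered ring of two carbons and one oxygen. N7 is bonded to O9, and O9 holds H9. The atom that gives up the hydrogen and the atom that receives it are direct neighbours. In the product `C[C+:8]([C@H]1CO1)[NH:7][O-:9]`, the former H9 sits on N7, O9 is drawn with a negative formal charge and C8 with a positive one. The methyl group and the small ring are drawn the same on both sides of the arrow.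

The changes can now be named. O9-H9 breaks. N7-H9 forms. C8-N7 drops to a single bond in the drawing. All of this happens in the same step, `C/[C:8]([C@H]1CO1)=[N:7]\[OH:9]>>C[C+:8]([C@H]1CO1)[NH:7][O-:9]`, through one saddle point.

The saddle point and the minima on both sides of it were optimised at B3LYP-D3(BJ)/def2-SVP in the gas phase. The other two levels enter as single points on those structures. What is open can be put as questions. How high is the climb from the reactant minimum to the saddle point? What does each of the other levels make of it? How much energy separates the two minima?

A convention for the energies is needed at this point: barriers are counted from the minimum at the reactant end of the path; unless something else is named they are given in electronic energy, in the gas phase, at B3LYP-D3(BJ)/def2-SVP.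

For the climb, keeping the structures of the saddle point and of the minima on both sides as B3LYP-D3(BJ)/def2-SVP gave them, the barrier in electronic energy above the minimum at the reactant end of the path in the gas phase is 54.4 kcal/mol at B3LYP-D3(BJ)/def2-SVP, 56.9 kcal/mol at M06-2X/def2-TZVP and 56.6 kcal/mol at ωB97M-V/def2-TZVP.

Now the two ends of the path. At the geometry's own level the calculation finds a reaction energy in electronic energy between the minima at the two ends of the path at B3LYP-D3(BJ)/def2-SVP in the gas phase that comes to 8.3 kcal/mol. The next level yields a reaction energy in electronic energy between the minima at the two ends of the path at M06-2X/def2-TZVP//B3LYP-D3(BJ)/def2-SVP in the gas phase that comes to 12.2 kcal/mol. The third level returns a reaction energy in electronic energy between the minima at the two ends of the path at ωB97M-V/def2-TZVP//B3LYP-D3(BJ)/def2-SVP in the gas phase that comes to 12.6 kcal/mol.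

The shifts of the barrier come in the same order of levels. Set against B3LYP-D3(BJ)/def2-SVP, M06-2X/def2-TZVP//B3LYP-D3(BJ)/def2-SVP raises the barrier, counted from the minimum at the reactant end of the path, by 2.5 kcal/mol, both in electronic energy in the gas phase. Set against B3LYP-D3(BJ)/def2-SVP, ωB97M-V/def2-TZVP//B3LYP-D3(BJ)/def2-SVP raises the barrier, counted from the minimum at the reactant end of the path, by 2.3 kcal/mol, both in electronic energy in the gas phase.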